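`Fc1c(F)c(F)c(-c2ccc[c:2]([N:4]=[N+:9]=[N-:6])[n:3]2)c(F)c1F>>Fc1c(F)c(F)c(-c2ccc[c:2]3[n:4][n:9][n:6][n:3]23)c(F)c1F`

`c1cc(-c2ccoc2)[n:3][c:2]([N:4]=[N+:9]=[N-:6])c1>>c1cc(-c2ccoc2)[n:3]2[n:6][n:9][n:4][c:2]2c1`

As drawn, from left to right, either reaction is an azide-tetrazole ring closure.

The single change between the two structures is one substituent: the pentafluorophenyl member carries a pentafluorophenyl group where the 3-furyl member carries a 3-furyl group. Each reactant is a pyridine ring with two substituents: an azide group on C2, and the varied group on the other ring carbon bonded to the ring nitrogen N3. The azide chain runs from C2 through N4 and N9 to its terminal atom N6, with a formal positive charge on N9 and a formal negative charge on N6. In both reactions N6 bonds to N3. N3-N6 is the one bond that forms, and the drawing has no bond that breaks. The new ring has five atoms, C2, N4, N9, N6 and N3, of which four are nitrogen and one is carbon. The varied group stands on a ring carbon directly bonded to N3, next to an atom that gains a bond, and that ring carbon itself gains no bond and loses none. In the pentafluorophenyl member the group is a six-membered carbon ring with fluorine on each of its five free carbons. In the 3-furyl member it is a five-membered ring of four carbons and one oxygen, attached through a carbon with no bond to the oxygen. Each product is a tetrazole ring fused to the six-membered ring through the shared atoms C2 and N3, with no formal charges and with the varied group still on its ring carbon.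

No lower barrier is named where the two lie within 1.0 kcal/mol; the barriers are given in electronic energy, in the gas phase; the zero of both barriers is the reactant at its lowest located minimum; both levels use one set of geometries, optimised at B3LYP-D3(BJ)/def2-SVP. The pentafluorophenyl member comes to a barrier of 24.1 kcal/mol at M06-2X/def2-TZVP, the 3-furyl member to one of 22.8 kcal/mol; the gap is 1.3 kcal/mol, and the lower barrier is the 3-furyl member's. For the pentafluorophenyl member the barrier at ωB97M-V/def2-TZVP is 20.6 kcal/mol, for the 3-furyl member it is 19.5 kcal/mol, a gap of 1.1 kcal/mol with the 3-furyl member as the lower. Set against M06-2X/def2-TZVP, ωB97M-V/def2-TZVP moves the pentafluorophenyl member's barrier by -3.5 kcal/mol and the 3-furyl member's by -3.3 kcal/mol; the 3-furyl member's barrier less the pentafluorophenyl member's makes a gap of -1.3 kcal/mol before the change and of -1.1 kcal/mol after, a move of 0.2 kcal/mol. Across 424 counted pairs of 368 reactions in this class, a barrier's move has a median size of 3.5 kcal/mol, a gap's move one of 0.1 kcal/mol, and eight of ten gaps move by no more than 0.1 kcal/mol; where the gap is called at M06-2X/def2-TZVP, in 58 pairs, the order holds at ωB97M-V/def2-TZVP in 51, turns in none and is too close to call in 7; this pair is among those counted. For a further pair of this class, the gap at ωB97M-V/def2-TZVP is usually found within 0.1 kcal/mol of the gap at M06-2X/def2-TZVP; a barrier by itself moves by 3.5 kcal/mol in the median, at least twice as far as a gap (0.1 kcal/mol); what is counted is what the change of level does to a pair's gap, not the error of either level. This pair's gap moves by 0.2 kcal/mol, beyond the allowance of 0.1 kcal/mol; the pair's order holds: the 3-furyl member has the lower barrier at M06-2X/def2-TZVP and at ωB97M-V/def2-TZVP.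

How often such an estimate holds was counted on some computed cases of the class; for further cases it may hold less often.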